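`COC(=O)[CH:3]=[N+:2]=[N-:4].C/[CH:8]=[CH:5]/C=O`

Notes to self on this cycloaddition, starting from the bonds. Two bonds have to be made: C3-C5 forms and N4-C8 forms. Nothing is drawn as breaking outright. The reaction with labels is `COC(=O)[CH:3]=[N+:2]=[N-:4].C/[CH:8]=[CH:5]/C=O>>COC(=O)[C@@H:3]1[N:2]=[N:4][C@H:8](C)[C@H:5]1C=O`.

Reading the structures. The diazo partner is `COC(=O)[CH:3]=[N+:2]=[N-:4]`: C3 carries the ester group and one hydrogen, N2 is the middle nitrogen with the formal positive charge, and N4 is the end nitrogen with the formal negative charge. The other partner is `C/[CH:8]=[CH:5]/C=O`: C8 carries the methyl group and C5 carries the aldehyde group. In the product `COC(=O)[C@@H:3]1[N:2]=[N:4][C@H:8](C)[C@H:5]1C=O` the atoms C3, N2, N4, C8 and C5 make up a five-membered ring. C3-N2 drops to a single bond there, and C5-C8 drops to a single bond as well. Both formal charges are gone in the product. So the ester carbon ends up joined to the carbon with the aldehyde group, and the end nitrogen is joined to the carbon with the methyl group. At the saddle point the reacting atoms form a ring of five atoms.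

Questions I want answered while walking along the path. Where in the stretch of bond change does the transition state lie? Do the bonds change in one go, or is there a pause somewhere? How high is the climb? Where do the two new bonds stand near the top, and where near the product end?

Conventions, once, so I do not mix things up when I reread this: energies are given in electronic energy at B3LYP-D3(BJ)/def2-SVP in the gas phase, unless something else is named, and a barrier is counted from the complex of the two partners. Also, bond orders are Wiberg bond orders in the IAO basis.

Location of the top: the transition state lies at 45% of the stretch of the path in which the bonds change. Judged by how far the bond changes have come, the transition state is early. On the question of a pause, along the path the bonds change in one stage.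

Height of the top: the path's own level gives a 21.9 kcal/mol barrier in electronic energy above the complex of the two partners at B3LYP-D3(BJ)/def2-SVP in the gas phase. The single point on the same geometry comes out as a 23.5 kcal/mol barrier in electronic energy above the complex of the two partners at ωB97M-V/def2-TZVP//B3LYP-D3(BJ)/def2-SVP in the gas phase.

Now the two new contacts just past the top. The things to look at are the gap between the ester carbon and the aldehyde-bearing carbon, and the gap between the end nitrogen and the methyl-bearing carbon: at 49% of the stretch of the path in which the bonds change the electronic energy at B3LYP-D3(BJ)/def2-SVP in the gas phase is 21.6 kcal/mol above the complex of the two partners, with C3-C5 at 2.22 Å (bond order 0.38), N4-C8 at 2.00 Å (0.48).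

For each new bond there is also a midpoint of its own change. C3-C5 reaches half of its change at 58% of the stretch of the path in which the bonds change. N4-C8 reaches half of its change at 50% of that stretch.

Next thing to check is the product end of the stretch, same two distances and same two bond orders, plus the energy relative to the starting complex: at 96% of the stretch of the path in which the bonds change the electronic energy at B3LYP-D3(BJ)/def2-SVP in the gas phase is 7.9 kcal/mol below the complex of the two partners, with C3-C5 at 1.68 Å (bond order 0.88), N4-C8 at 1.56 Å (0.93).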